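The 3,5-difluorophenyl member is drawn as `O=[c:5]1[o:8][c:4](-c2ccc(-c3cc(F)cc(F)c3)o2)[n:6][s:3]1>>O=[C:5]=[O:8].Fc1cc(F)cc(-c2ccc([C:4]#[N+:6][S-:3])o2)c1`, and the cyclopentyl member as `O=[c:5]1[o:8][c:4](-c2ccc(C3CCCC3)o2)[n:6][s:3]1>>O=[C:5]=[O:8].c1cc([C:4]#[N+:6][S-:3])oc1C1CCCC1`.

Read from left to right, both reactions drawn here are of one class: each is a loss of carbon dioxide from a 1,3,4-oxathiazol-2-one to a nitrile sulfide.

What stays the same in both reactions is the five-membered heterocycle and the furan ring attached to it. Around the heterocycle the atoms run S3, C5, O8, C4, N6 and back to S3. C5 carries the exocyclic carbonyl oxygen, and C4 carries the furan ring through a furan carbon next to the furan oxygen. Two ring bonds break, C4-O8 and S3-C5, and no new bond forms. The heterocycle is thereby cut into two fragments. In one fragment, C5-O8 rises to a double bond, and C5 with its two oxygens is carbon dioxide, the same product for both members. In the other, C4-N6 rises to a triple bond and S3 stays bonded to N6, which gives the nitrile sulfide, drawn with a formal positive charge on N6 and a formal negative charge on S3. The one group that is changed stands on the other furan carbon next to the furan oxygen. The 3,5-difluorophenyl member has a benzene ring there with two fluorine atoms, and the cyclopentyl member has a saturated ring of five carbons. This group stands on no atom whose bonds change and next to none, with the furan ring between it and C4, and each nitrile sulfide keeps it.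

One set of geometries, from the gas phase, serves both media; all barriers here are electronic energies from one level, B3LYP-D3(BJ)/def2-SVP; a barrier means, for both members, the height above the reactant at its lowest located minimum; no lower barrier is named where the two lie within 1.0 kcal/mol. The 3,5-difluorophenyl member comes to a barrier of 35.4 kcal/mol in the gas phase, the cyclopentyl member to one of 34.3 kcal/mol, a gap of 1.1 kcal/mol with the cyclopentyl member as the lower. In a conductor-like polarizable continuum model of acetonitrile one finds a barrier of 35.4 kcal/mol for the 3,5-difluorophenyl member and of 32.0 kcal/mol for the cyclopentyl member: the cyclopentyl member has the lower barrier, by 3.4 kcal/mol. Going from the gas phase to the conductor-like model of acetonitrile, the barrier of the 3,5-difluorophenyl member moves by 0.0 kcal/mol, that of the cyclopentyl member by -2.3 kcal/mol; the cyclopentyl member's barrier less the 3,5-difluorophenyl member's makes a gap of -1.1 kcal/mol before the change and of -3.4 kcal/mol after, a move of 2.3 kcal/mol. For the 189 pairs counted in this class, which 157 reactions make up, a gap moves by 0.5 kcal/mol in the median where a barrier moves by 1.1 kcal/mol (sizes alone), and by 1.3 kcal/mol or less in eight pairs of ten; counted over the 73 pairs whose gap is called in the gas phase: the same order in the conductor-like model of acetonitrile in 51, the other order in none, too close to call in 22; the count takes in this pair too. For a further pair of this class, the estimate of the gap in the conductor-like model of acetonitrile is the gap in the gas phase, to within 1.3 kcal/mol in eight cases of ten; against a gap's 0.5 kcal/mol, a barrier's own median move is 1.1 kcal/mol: twice as much or more; these numbers are on the change of medium alone, not on how true the continuum model is. For this pair the gap's move is 2.3 kcal/mol: beyond the 1.3 kcal/mol that covers eight cases of ten; the order of the two holds, with the cyclopentyl member the lower in the gas phase as in the conductor-like model of acetonitrile.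

How often such an estimate holds was counted on some computed cases of the class; for further cases it may hold less often.

On the same geometries the more reliable ωB97M-V/def2-TZVP gives gas-phase barriers of 43.9 kcal/mol for the 3,5-difluorophenyl member and 41.0 kcal/mol for the cyclopentyl member.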